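I begin with the bonds that form and break, in a cobalt hydride that holds an alkene side-on: `[CoH:3]<-1(<-[C-]#[O+])(<-[P:1](C)(C)C)(<-[C-:6]#[O+])<-[CH2:5]=[CH:4]1Cn1c(N2CCNCC2)nc2c1cccc2>>[Co:3](<-[C-]#[O+])(<-[P:1](C)(C)C)(<-[C-:6]#[O+])[C@@H:4]([CH3:5])Cn1c(nc2ccccc12)N1CCNCC1`. C5-H3 forms while Co3-H3 and Co3-C5 turn into an agostic contact. As drawn, the step is an insertion of an alkene into a cobalt-hydrogen bond that gives the branched alkyl. I read the metal next. The ligands on Co3 at the start include trimethylphosphine and two carbon monoxide ligands. All of these ligands stay on Co3 from start to end. H3 sits on Co3, and C4-C5 is the alkene held beside it. I see C5 end as a methyl group, while C4 stays on Co3. C4 also carries a methylene group that ends in a benzimidazole. The benzimidazole joins that methylene through a ring nitrogen, and a piperazine ring sits on the ring carbon between the nitrogens. I leave those rings aside for now and return to the metal. It is not drawn, but at the end H3 and C5 are still held by Co3, an agostic contact. The origin of both geometries and energies is OrbMol v2, which is a neural network potential; OrbMol v2 was fitted to ωB97M-V/def2-TZVPD, and a small network trained at this level on like steps corrected geometries and energies alike. At the start P1 stands beside H3 on Co3, and at the end it still stands beside H3.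

The forecaster had the structures, the type of step, the method and a remark on the start, and no number. The forecaster read the start as a saturated cobalt hydride in a crowded trigonal bipyramid, and it reasoned that the alkene had to turn about its axis to bring C5 near H3. It judged that this turn gave up some electron donation from the metal into the alkene, so part of the barrier was paid before any hydrogen moved. It reasoned that the carbon monoxide ligands withdrew electron density and made the hydride less eager to migrate, while the electron-rich trimethylphosphine held the alkene tighter yet added bulk near the moving hydrogen. It expected delivery of H3 to the terminal carbon C5 to leave a secondary alkyl on cobalt through C4, with the heteroaryl-bearing methylene group crowding the metal. The forecaster took this product as an unsaturated alkyl with perhaps some agostic help from the new methyl group, and it judged the step roughly level or mildly uphill. It placed the saddle point fairly late in energy yet still hydride-like in geometry, and it reasoned that the turn and the crowding lifted the barrier slightly above that of a simple alkene. It expected cobalt to keep a firm hold on H3 in a tight arrangement, with Co3-H3 stretched only modestly and H3 still far from C5.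

Now I leave the forecast and take up the calculation. I start with the energy of the step. Barriers count from the starting minimum, as gas-phase electronic energy. The step costs a 13.2 kcal/mol barrier. A single starting conformer underlies the barrier. For the barrier the guess came to 14.0 kcal/mol, 0.8 kcal/mol too high. The end lies at 0.8 kcal/mol against the start, which counts as level.

Then I follow H3 on its way from Co3 to C5. C5-H3 is 1.66 Å at the top of the barrier and 1.16 Å in the final form. The guess of 1.68 Å for C5-H3 at the saddle point was 0.02 Å too long. Co3-H3 is 1.47 Å in the starting form, 1.49 Å at the top of the barrier and 1.76 Å in the final form. On Co3-H3 in the transition state the forecaster gave 1.54 Å, which is 0.05 Å too long. The angle Co3-H3-C5 is 83° at the top of the barrier.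

Then I check how the alkene carbons sit on Co3. Co3-C5 stands at 2.08 Å at the top of the barrier, against 2.05 Å in the starting form and 2.21 Å in the final form. At the top of the barrier Co3-C4 is 2.04 Å, in the final form 1.95 Å. C4-C5 is 1.40 Å in the starting form, 1.41 Å at the top of the barrier and 1.50 Å in the final form. The alkene starts turned across the bond from Co3 to H3 and has not fully lined up at the saddle point. One carbon monoxide ligand carries a label, C6, and I read it as well. Co3-C6 is 1.81 Å in the starting form, 1.77 Å at the top of the barrier and 1.75 Å in the final form.

I keep these points in mind as I finish. Zero-point energy is missing from the electronic energies, while a hydrogen moves in this step. The complex was taken as a singlet throughout. One arrangement of the ligands was computed. No other reactive group of the molecule was tried. The calculation did not choose which carbon ends on cobalt; the drawing set it.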